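`C[C:4](C)(O)[CH2:3][OH:5]`

Two neighbouring carbons carry the reacting atoms of this diol. C4 is a tertiary carbon: it bears two methyl groups and a hydroxyl group, and its fourth bond runs to C3. C3 is a methylene carbon, and it bears the second hydroxyl group, made up of O5 and its hydrogen H5. The step, with labels on its reacting atoms, is `C[C:4](C)(O)[CH2:3][OH:5]>>C[CH:4](C)O.[O:5]=[CH2:3]`. A class means here the same pattern of bonds that form, break or change their order, between the same elements; its members are steps of two public data sets, computed anew.

One molecule stands on the left of the arrow and two on the right. Two bonds break and one forms, and one further bond changes its order. The C4-C3 bond breaks, and this is the bond between the two oxygen-bearing carbons. The O5-H5 bond breaks as well. The C4-H5 bond forms, so the hydrogen of one hydroxyl group ends up on the carbon that carries the other hydroxyl group. The C3-O5 bond rises to a double bond. At the saddle point the reacting atoms C4, C3, O5 and H5 form a ring of four atoms. As drawn, the two methyl groups and the hydroxyl group on C4 stay in place on both sides of the arrow, and so do the two hydrogens on C3. New in the products are the C4-H5 bond, which makes C4 the carbon of isopropanol that bears two methyl groups, a hydroxyl group and H5, and the carbon-oxygen double bond of formaldehyde, where C3 bears O5 and its two hydrogens.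

Counted from the minimum at the reactant end of the path: electronic energies, gas phase, geometries from B3LYP-D3(BJ)/def2-SVP throughout. From M06-2X/def2-TZVP to ωB97M-V/def2-TZVP this step's barrier goes from 98.3 kcal/mol to 98.3 kcal/mol: by 0.0 kcal/mol. Eight of ten of the 194 steps of its class computed alike show a move between -1.2 kcal/mol and 0.0 kcal/mol, with a median of -0.3 kcal/mol: this step lies at the upper edge of that span. A small median move, -0.3 kcal/mol: what counts on a next step of this class computed alike is the allowance, 0.9 kcal/mol around the barrier at M06-2X/def2-TZVP with the median added: it held in eight of ten or more of these steps. For this step too the sum came within the allowance: 98.0 kcal/mol, 0.3 kcal/mol from its barrier at ωB97M-V/def2-TZVP; with nothing added the two barriers lie 0.0 kcal/mol apart; this step is itself among the 194 steps counted.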